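What sits at the reacting atoms, straight from the drawing: the nitrone `CC[N+:3](=[CH2:6])[O-:8]` has an ethyl group on N3, and N3 also carries C6, a methylene end, and O8. The imine `N#CC[N:7]=[CH2:5]` has a cyanomethyl group on N7, whose methylene carbon stands between N7 and the cyano group, and C5 is the imine's methylene end. The reaction as drawn is `CC[N+:3](=[CH2:6])[O-:8].N#CC[N:7]=[CH2:5]>>CC[N:3]1[CH2:6][N:7](CC#N)[CH2:5][O:8]1`. As drawn, from left to right, this step is a 1,3-dipolar cycloaddition of a nitrone to an imine.

On the nitrone, N3 bears the positive formal charge and O8 the negative one, with a double bond from N3 to C6. On the imine, the double bond runs from N7 to C5. C6-N7 forms and joins the nitrone's carbon to the imine's nitrogen. O8-C5 forms and joins the nitrone's oxygen to the imine's carbon. C6-N3 drops to a single bond, and N7-C5 drops to a single bond. The product `CC[N:3]1[CH2:6][N:7](CC#N)[CH2:5][O:8]1` is a neutral five-membered ring with no formal charges, in which C6 stands between N3 and N7, and C5 stands between N7 and O8.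

The barriers told here are electronic energies, all at B3LYP-D3(BJ)/def2-SVP; each barrier stands above the separated molecules; no structure was relaxed in a solvent model: each such model acts on the gas-phase geometries as they are. From the gas phase to a conductor-like polarizable continuum model of acetonitrile this step's barrier goes from 2.3 kcal/mol to 7.4 kcal/mol: a change of +5.1 kcal/mol. Among the steps counted for the class, 63 in all, the shift of the barrier has +3.7 kcal/mol as its median and +2.4 kcal/mol to +4.8 kcal/mol as the span of eight in ten; this step, itself counted, lies above that span. Where a further step of this class comes in, add 3.7 kcal/mol to the value in the gas phase, and the result estimates that step's barrier in the conductor-like model of acetonitrile, the margin being 1.3 kcal/mol, the farthest that the span runs from its median; the margin takes up the spread of the shift: how near a continuum model comes to a real solvent is another matter. For the step at hand, 2.3 kcal/mol plus 3.7 kcal/mol gives 6.0 kcal/mol; the calculation in the conductor-like model of acetonitrile gives 7.4 kcal/mol, a distance of 1.4 kcal/mol, outside the margin; without the 3.7 kcal/mol of the rule the gap is 5.1 kcal/mol.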